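How far does a forecast from the structures alone get with this step: `CN(C)C(=O)[C@H:3]([CH3:1])[O:6][C:9](C(F)(F)F)=[O:8]>>CN(C)C(=O)[CH:3]=[CH2:1].FC(F)(F)[C:9](=[O:6])[OH:8]`?

That is a good one to walk through slowly. At first sight of these structures the forecaster thought that the carbonyl oxygen O8 would pluck H1 from C1 as O6 left C3 in a cyclic transition state.

The step drawn here, read from left to right, is an ester pyrolysis (syn elimination of an acid from a carboxylic or carbonic ester).

Read the drawing with me. C3 carries the dimethylamide group, the ester oxygen O6 and the methyl carbon C1, which holds H1. O6 is joined to C9, and C9 carries O8 and the trifluoromethyl group. H1-O8 forms, while H1-C1 and C3-O6 break. C1-C3 rises to a double bond, O6-C9 rises to a double bond, and C9-O8 drops to a single bond.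

Now follow the forecast. The forecaster reasoned that the trifluoromethyl group on C9 would make the ester a far better leaving group and O8 a weaker base. It expected C3-O6 to stretch readily for that reason, and it expected this to lower the barrier against an ordinary ester. The forecaster thought that the dimethylamide group would disfavour positive charge on C3. It also judged that this group would conjugate with the forming double bond in the transition state. The forecaster reasoned that a methyl carbon would be the least favourable kind of carbon to lose hydrogen from; it expected that to keep the barrier from coming down as far as with a more substituted chain. At the transition state C3-O6 should be well broken, and H1 should stand roughly midway between C1 and O8. With the loss of O6 advanced and the hydrogen transfer only partly done, the forecaster concluded that the transition state would be central. The forecaster also guessed a number for the barrier and for each of those two distances.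

Now to the calculation. The path runs in one stage. Its saddle point has the reacting atoms in a ring of six atoms, with the amide carbonyl group s-cis to the forming C1-C3 double bond.

Where does the hydrogen stand? The path starts with H1-C1 measuring 1.10 Å at the reactant end of the path, and next comes H1-C1 measuring 1.26 Å at the transition state. The forecast of 1.32 Å for H1-C1 was 0.06 Å too long, which counts as a hit. On the oxygen side we meet H1-O8 measuring 1.39 Å, and the path ends with H1-O8 measuring 1.02 Å at the product end of the path.

What of the bond to the leaving oxygen? The path starts with C3-O6 measuring 1.46 Å at the reactant end of the path, and next comes C3-O6 measuring 2.13 Å at the transition state. The forecast of 2.10 Å for C3-O6 was 0.03 Å too short, which counts as a hit.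

Lengths tell only part of the story. For how far each bond has come, the charges are IAO charges and the bond orders are of Wiberg's kind, in the IAO basis, at B3LYP-D3(BJ)/def2-SVP. Here we have H1-O8 with a bond order of 0.30 at the transition state, H1-C1 with a bond order of 0.52 and C3-O6 with a bond order of 0.26. Elsewhere in the ring there are C1-C3 with a bond order of 1.39, O6-C9 with a bond order of 1.46 and C9-O8 with a bond order of 1.47. The bond order of C3-O6 at the transition state, 0.26, is smaller than that of H1-C1, 0.52.

Put those on a common scale. H1-O8 stands at 44% of its change in bond order at the transition state, and H1-C1 stands at 45% of its change in bond order. At the transition state, H1-C1 and H1-O8 are about equally far along. C3-O6 stands at 70% of its change in bond order at the transition state, and at the transition state, C3-O6 is further along than H1-C1. On average the three forming and breaking bonds stand at 53% of their change in bond order at the transition state. The blind forecast that the transition state would be central holds: the saddle point is central.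

Two atoms deserve a look as well, H1 and O6. We begin with a charge of 0.13 e on H1 at the reactant end of the path and a charge of -0.33 e on O6. Next come a charge of 0.27 e on H1 at the transition state and a charge of -0.48 e on O6.

That leaves the energies. Barriers are counted from the minimum at the reactant end of the path; unless something else is named they are given in free energy (harmonic, 1 atm), in the gas phase, at ωB97M-V/def2-TZVP//B3LYP-D3(BJ)/def2-SVP. Across the step the calculation has a -1.4 kcal/mol reaction energy in free energy (harmonic, 1 atm) between the minima at the two ends of the path at ωB97M-V/def2-TZVP//B3LYP-D3(BJ)/def2-SVP in the gas phase. And how high is the pass between the two ends? The calculation arrives at a barrier in free energy (harmonic, 1 atm) above the minimum at the reactant end of the path at ωB97M-V/def2-TZVP//B3LYP-D3(BJ)/def2-SVP in the gas phase that comes to 42.9 kcal/mol. The blind forecast of 37.0 kcal/mol for the barrier in free energy (harmonic, 1 atm) above the minimum at the reactant end of the path at ωB97M-V/def2-TZVP//B3LYP-D3(BJ)/def2-SVP in the gas phase was 5.9 kcal/mol too low.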